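Read as drawn, `[CH:2]#[N+:1][NH-:4]` is a chain of three atoms: C2 carries one hydrogen and is triply bonded to N1, which bears the positive formal charge, and N4 at the other end carries one hydrogen and the negative formal charge. The alkene `[CH2:8]=[C:5](C)C=O` has two different ends. C5 carries a methyl group and a formyl group, while C8 is a bare methylene end. Each end of the chain can meet either end of the alkene, which gives a fork of two orientations.

The substituted carbon at carbon path joins C2 to C5 and N4 to C8: `[CH:2]#[N+:1][NH-:4].C[C:5](C=O)=[CH2:8]>>C[C@:5]1(C=O)[CH:2]=[N:1][NH:4][CH2:8]1`. In its product, `C[C@:5]1(C=O)[CH:2]=[N:1][NH:4][CH2:8]1`, the ring carbon with the methyl and formyl groups is bonded to C2. The substituted carbon at nitrogen path joins C2 to C8 and N4 to C5: `[CH:2]#[N+:1][NH-:4].C[C:5](C=O)=[CH2:8]>>C[C@@:5]1(C=O)[NH:4][N:1]=[CH:2][CH2:8]1`. In its product, `C[C@:5]1(C=O)[CH2:8][CH:2]=[N:1][NH:4]1`, that ring carbon is bonded to N4. Each product holds a five-membered ring, and C5-C8 drops to a single bond and N1-C2 to a double bond in both.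

The forecaster reasoned that the filled orbital of the chain would feed the empty orbital of the alkene. It reasoned that the empty orbital should be concentrated on C8, remote from the formyl group. The forecaster thought that the filled orbital should have its larger lobe on C2. That match would join C2 to C8 and leave N4 to close onto C5. The forecaster thought that C2 would bond earlier and more tightly than N4. It reasoned that a bond from C2 to C5 would press the hydrogen on C2 against the methyl and formyl groups. Both arguments should pull the same way. The forecaster expected that the substituted carbon at nitrogen path would have the lower barrier, by a clear rather than a marginal gap.

Barriers are counted from the separated molecules; unless something else is named they are given in electronic energy, in the gas phase, at ωB97M-V/def2-TZVP//B3LYP-D3(BJ)/def2-SVP. The blind forecast that the substituted carbon at nitrogen path would have the lower barrier holds: the barrier in electronic energy above the separated molecules at ωB97M-V/def2-TZVP//B3LYP-D3(BJ)/def2-SVP in the gas phase on the substituted carbon at nitrogen path, 4.8 kcal/mol, is lower than that on the substituted carbon at carbon path, 5.9 kcal/mol. On the size of the separation, the blind forecast of 3.5 kcal/mol for the gap by which the substituted carbon at nitrogen path would lie below the other, both barriers taken in electronic energy above the separated molecules at ωB97M-V/def2-TZVP//B3LYP-D3(BJ)/def2-SVP in the gas phase, came out 2.4 kcal/mol too large.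

The bond orders are of Wiberg's kind, in the IAO basis and the charges are IAO charges, at B3LYP-D3(BJ)/def2-SVP. The saddle points can now be taken one at a time. In each, the reacting atoms form a ring of five atoms, and the formyl group is s-trans to the reacting C5-C8 double bond. For the orientation that joins the substituted carbon to C2, the optimised structure has C2-C5 at 2.39 Å and N4-C8 at 2.26 Å at the transition state of the substituted carbon at carbon path. The alkene carbons carry -0.05 e on C5 and -0.25 e on C8. For the orientation that joins the substituted carbon to N4, the calculation has C2-C8 at 2.25 Å and N4-C5 at 2.56 Å at the transition state of the substituted carbon at nitrogen path. The alkene carbons carry -0.27 e on C8 and -0.02 e on C5. At the two ends of the chain, the two paths are about the same in the charge on C2 and the charge on N4, all at the transition state. The transition state is early in both paths.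

Now the energies of the two saddle points. The barrier in electronic energy above the separated molecules at ωB97M-V/def2-TZVP//B3LYP-D3(BJ)/def2-SVP in the gas phase of the substituted carbon at carbon path lies 1.1 kcal/mol above that of the substituted carbon at nitrogen path. The substituted carbon at nitrogen path is favoured over the substituted carbon at carbon path, of the paths computed. Between the two ring products, the reaction energy in electronic energy between the separate, relaxed molecules of the two sides at ωB97M-V/def2-TZVP//B3LYP-D3(BJ)/def2-SVP in the gas phase on the substituted carbon at nitrogen path, -65.4 kcal/mol, is lower than that on the substituted carbon at carbon path, -62.3 kcal/mol. For the two saddle points, finally, the barrier in electronic energy above the separated molecules at B3LYP-D3(BJ)/def2-SVP in the gas phase on the substituted carbon at nitrogen path, 0.7 kcal/mol, is lower than that on the substituted carbon at carbon path, 2.7 kcal/mol.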